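What could the forecaster see? The structures, the list of bonds that change, the method and the medium. What could it not see? Any number from the calculation. I keep that line sharp before I go on.

I read the reaction myself: `C=[CH:9][NH:6][C:3](=O)[NH:2]C>>C=[CH:9][NH:2]C.O=[C:3]=[NH:6]`. The reactant is `C=[CH:9][NH:6][C:3](=O)[NH:2]C`. C3 is the carbonyl carbon. It holds two nitrogens. N2 bears a methyl group. N6 bears the vinyl group through C9. The products are `C=[CH:9][NH:2]C` and `O=[C:3]=[NH:6]`. I list the changes. N2-C9 forms. N6-C9 breaks. N2-C3 breaks. The atoms N2, C3, N6 and C9 make a ring of four at the transition state. That much anyone can draw.

Now the forecaster's reasoning on the barrier. The forecaster pictured a four-centred exchange and thought it geometrically and electronically unfavourable. It reasoned that the lone pair on N2 would have to attack a vinyl carbon with no pull toward it. It reasoned that N6 would have to flatten into the cumulated product in the same event. The forecaster saw no stabilising conjugation in the ring of changing bonds, so it expected a high barrier.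

Next, its reasoning on the look of the transition state. The forecaster judged the products to be poorer in energy than the reactant, since it thought the sharing of the nitrogen lone pairs with the carbonyl group would be given up. It held that a difficult step of this kind should have a product-like transition state. N2-C3 should then be largely broken and long. N2-C9 should be fairly well developed. The forecaster concluded that the transition state would be late.

I turn to the geometry at the saddle point. The calculation gives N2-C9 at 1.68 Å and N6-C9 at 1.74 Å and N2-C3 at 1.54 Å at the transition state. I set two of these side by side: N2-C3 at the transition state, 1.54 Å, is shorter than N6-C9, 1.74 Å.

Lengths alone do not tell me shares of change. I need bond orders, and a definition for them: by bond order is meant the Wiberg bond order in the IAO basis, by charge the IAO charge, at B3LYP-D3(BJ)/def2-SVP on the data set's geometries. The calculation gives an N2-C9 bond order of 0.67 at the transition state, an N6-C9 bond order of 0.60 and an N2-C3 bond order of 0.78. The fourth side of the ring shows an N6-C3 bond order of 1.40. How far has each bond come? For the new bond, N2-C9 has made 56% of its change in bond order. For the two breaking bonds, N6-C9 has made 47% of its change in bond order, and N2-C3 has made 31% of its change in bond order. On the two bonds at N2: at the transition state, N2-C9 is further along than N2-C3. On the average, the three forming and breaking bonds have made 45% of their change in bond order on average at the transition state.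

Now I need energies, and a convention for them: what follows is electronic energy at B3LYP-D3/TZVP in the gas phase wherever nothing else is named, with each barrier counted from the reactant as the data set optimised it on its own. The energies are the RGD1 data set's own, at B3LYP-D3/TZVP; the set assigned the saddle point to this reaction with a trained classifier and reports no path followed from it at a DFT level; bond orders and charges are ours, at B3LYP-D3(BJ)/def2-SVP on the data set's geometries. How high is the climb? The calculation gives a 70.0 kcal/mol barrier in electronic energy at B3LYP-D3/TZVP in the gas phase (above the reactant as the data set optimised it on its own). How do the two sides compare? The calculation gives a reaction energy of 19.8 kcal/mol in electronic energy at B3LYP-D3/TZVP in the gas phase (between the molecules of the two sides, each as the data set optimised it on its own). For the way back it gives a 50.2 kcal/mol reverse barrier in electronic energy at B3LYP-D3/TZVP in the gas phase (above the separate products, each as the data set optimised it on its own).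

I go through the guesses one by one. On the height: the blind forecast of 55.0 kcal/mol for the barrier in electronic energy at B3LYP-D3/TZVP in the gas phase (above the reactant as the data set optimised it on its own) came out 15.0 kcal/mol too low. On the new bond: the blind forecast of 1.95 Å for N2-C9 at the transition state came out 0.27 Å too long. On the bond between N2 and the carbonyl carbon: the forecast of 2.05 Å for N2-C3 came out 0.51 Å too long. On the position of the saddle point: the blind forecast that the transition state would be late does not hold: this is a central transition state.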